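`FC(F)(F)c1ccc([N:4]=[N+:3]=[N-:5])cc1.N#CC[CH:1]=[CH2:6]`

The bonds to account for are N4-C6, N5-C1, N4-N3, C6-C1 and N5-N3, and the labelled equation shows each of them: `FC(F)(F)c1ccc([N:4]=[N+:3]=[N-:5])cc1.N#CC[CH:1]=[CH2:6]>>N#CC[C@H:1]1[N:5]=[N:3][N:4](c2ccc(C(F)(F)F)cc2)[CH2:6]1`.

As drawn, from left to right, this step is a 1,3-dipolar cycloaddition of an azide to an alkene.

Take the two partners in turn. The azide `[N-:5]=[N+:3]=[N:4]c1ccc(C(F)(F)F)cc1` is a chain of three nitrogens attached to a benzene ring. N4 is the nitrogen bonded to that ring, N3 is the central nitrogen with the formal plus charge, and N5 is the terminal nitrogen with the formal minus charge. A trifluoromethyl group stands para to N4 on the benzene ring. The alkene `[CH2:6]=[CH:1]CC#N` has its double bond at the end of the chain, between C1 and C6. C6 is the methylene end, with two hydrogens and no substituent. C1 has one hydrogen and carries a methylene group, and that methylene carries the cyano group. So the cyano group is not on a reacting atom, but the carbon holding it is next to C1.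

Now the changes, as a chemist would mark them on the drawing. N4-C6 forms, joining the nitrogen that carries the benzene ring to the methylene end of the alkene. N5-C1 forms, joining the terminal nitrogen to the substituted alkene carbon. These are the two new bonds, and neither partner loses a bond outright. C6-C1 drops to a single bond, and N4-N3 drops to a single bond. N5-N3 is drawn double on both sides of the equation. The trifluoromethyl group, the benzene ring and the cyano group are drawn unchanged.

The product `N#CC[C@@H:1]1[CH2:6][N:4](c2ccc(C(F)(F)F)cc2)[N:3]=[N:5]1` contains a five-membered ring made of C1, N5, N3, N4 and C6, with three nitrogens in a row and two carbons. The one double bond of this ring is N5-N3. N4 carries the benzene ring with its trifluoromethyl group, C1 carries the methylene with its cyano group, and C6 keeps its two hydrogens. C1 is a stereocentre in the product as drawn, and the formal charges of the azide are gone.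

At the saddle point the reacting atoms N4, N3, N5, C1 and C6 form a ring of five atoms.

At B3LYP-D3(BJ)/def2-SVP in the gas phase: electronic energies, counted from the complex of the two partners; a bond's progress is the share made of its change in Wiberg bond order between the path's two ends.

This step's barrier is 19.6 kcal/mol and its reaction energy -21.6 kcal/mol.

The saddle point in numbers: N4-C6 2.13 Å (bond order 0.34) and N5-C1 2.13 Å (bond order 0.37).

36%: so far, on the mean, the two forming bonds have come at the saddle point; over 434 steps of the class, computed alike, the median is 35%, and the middle eight tenths run from 26% to 39%: this step lies inside that span.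

Halved at the median of their reaction energies, -21.0 kcal/mol, these steps show a median of 34% at the saddle points of the more downhill half and of 37% in the other half: in this class the bonds have come less far at the saddle points of the more downhill steps; this step is of the more downhill half.

Its class beside two others computed alike, in the order of their median reaction energies; each gives that median and the median of how far the bonds have come at the saddle points: a 1,3-dipolar cycloaddition of an azimine to an alkyne, 158 steps: -51.5 kcal/mol, 30%; this step's class, 434 steps: -21.0 kcal/mol, 35%; a Chugaev elimination, 42 steps: +2.6 kcal/mol, 45%.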